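`Cl[C:2]1=[CH:4][CH2:7][C:6](=[O:8])[CH2:1]1>>[O+:8]#[C-:6].Cl[C:2]([CH:4]=[CH2:7])=[CH2:1]`

`Fc1cc(F)cc([C:2]2=[CH:4][CH2:7][C:6](=[O:8])[CH2:1]2)c1>>[O+:8]#[C-:6].Fc1cc(F)cc([C:2]([CH:4]=[CH2:7])=[CH2:1])c1`

Read from left to right, both reactions drawn here are of one class: each is a cheletropic loss of carbon monoxide from a cyclic ketone to a diene.

In both the chloro member and the 3,5-difluorophenyl member, the reactant is a five-membered ring of carbon atoms with one ketone group and one carbon-carbon double bond. The atoms carry the same labels in both: the carbonyl carbon C6 bears O8 and stands between the methylene carbons C1 and C7, C7 is bonded to C4, C4 is double-bonded to C2, and C2 is bonded to C1, which completes the ring. Two bonds break, C7-C6 and C1-C6, the two ring bonds of the carbonyl carbon. No bond forms between atoms that are apart in the reactant. In the same step C4-C2 drops to a single bond, C7-C4 and C2-C1 each rise to a double bond, and C6-O8 rises to a triple bond. The one group that is changed stands on C2: a chlorine atom in the chloro member, a 3,5-difluorophenyl group in the 3,5-difluorophenyl member. C2 keeps all its neighbours and is bonded to C1, so the group sits next to an atom that loses its bond to C6. The products are carbon monoxide, made of C6 and O8, and an open-chain diene, with C1, C2, C4 and C7 in a row and the group on C2.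

Which barrier is the lower is said only for gaps over 1.0 kcal/mol; no structure is optimised anew for either level: the geometries are those of B3LYP-D3(BJ)/def2-SVP; all barriers here are electronic energies in the gas phase; the two barriers have the same kind of zero: the reactant at its lowest located minimum.

The chloro member comes to a barrier of 54.3 kcal/mol at B3LYP/def2-SVP, the 3,5-difluorophenyl member to one of 55.5 kcal/mol: the two lie 1.2 kcal/mol apart, and the chloro member has the lower barrier.

At B3LYP-D3(BJ)/def2-SVP, the chloro member has a barrier of 53.4 kcal/mol and the 3,5-difluorophenyl member one of 54.4 kcal/mol: the two lie 1.0 kcal/mol apart, too close to call.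

With the change of level the chloro member's barrier moves by -0.9 kcal/mol and the 3,5-difluorophenyl member's by -1.1 kcal/mol; taken as the 3,5-difluorophenyl member's barrier less the chloro member's, the gap is +1.2 kcal/mol at B3LYP/def2-SVP and +1.0 kcal/mol at B3LYP-D3(BJ)/def2-SVP, a move of 0.2 kcal/mol.

Taking the counted pairs of the class together, 320 pairs of 264 reactions, the sizes of the moves have these medians: 1.0 kcal/mol for a barrier, 0.3 kcal/mol for a gap; for eight of ten gaps the move is 0.6 kcal/mol or less; 129 of the pairs have a gap that is called at B3LYP/def2-SVP: at B3LYP-D3(BJ)/def2-SVP the order is kept in 110 of these, turned round in none and too close to call in 19; this pair is one of those counted.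

Turning to a further pair of the class, carry the gap over from B3LYP/def2-SVP to B3LYP-D3(BJ)/def2-SVP unchanged and allow 0.6 kcal/mol, which covers eight cases of ten; the barriers themselves move at least twice as far: 1.0 kcal/mol in the median against 0.3 kcal/mol; these numbers are on the change of level alone, not on how true either level is.

For this pair the gap's move is 0.2 kcal/mol: within the 0.6 kcal/mol that covers eight cases of ten; the pair's order, called at B3LYP/def2-SVP, comes too close to call at B3LYP-D3(BJ)/def2-SVP.

How often such an estimate holds was counted on some computed cases of the class; for further cases it may hold less often.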